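The question is at what point of its path the saddle point of the step `CS(=O)(=O)/[CH:6]=[CH:7]/COC/[CH:3]=[CH:8]/[CH:1]=[CH2:2]>>CS(=O)(=O)[C@H:6]1[CH2:2][CH:1]=[CH:8][C@@H:3]2COC[C@@H:7]21` stands, and how that place compares with the other steps of its class.

Two bonds have to be made, C2-C6 and C3-C7, and none of the bonds in the reactant has to be broken outright. C2-C1 drops to a single bond, C8-C3 drops to a single bond, and C6-C7 drops to a single bond, while C1-C8 rises to a double bond. The step drawn here, read from left to right, is an intramolecular Diels-Alder reaction.

The reactant is one open chain with no ring in it. Read from its methylene end, C2 is double-bonded to C1, C1 is singly bonded to C8, and C8 is double-bonded to C3. These four carbons are the diene. C2 carries two hydrogens and nothing else, and C1 and C8 carry one hydrogen each. C3 carries one hydrogen and a methylene group, and that methylene group leads to the ether oxygen. A second methylene group on the other side of the oxygen is attached to C7. A tether of three atoms, methylene, oxygen and methylene, thus links C3 to C7. C7 is double-bonded to C6, and these two carbons are the dienophile. C6 bears one hydrogen and the methylsulfonyl group, with the sulfur directly on C6. C7 bears one hydrogen and the tether. The double bonds at C3 and at C6 are both drawn trans.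

In the product, C2-C6 joins the methylene end of the diene to the carbon that bears the sulfonyl group, and C3-C7 joins the two carbons that bear the tether. C6, C2, C1, C8, C3 and C7 make up a six-membered ring of carbons, with C1-C8 as its double bond. The tether, with C3 and C7, closes a five-membered ring that holds the oxygen, and the two rings share C3-C7. The methylsulfonyl group stands on C6, next to the ring-fusion carbon C7. The product is drawn with a defined configuration at C3, C6 and C7.

At B3LYP-D3(BJ)/def2-SVP in the gas phase: electronic energies, counted from the minimum at the reactant end of the path; a bond's progress is the share made of its change in Wiberg bond order between the path's two ends. 15.0 kcal/mol is the barrier, -40.0 kcal/mol the reaction energy. The saddle point has C2-C6 at 2.30 Å (bond order 0.34) and C3-C7 at 2.22 Å (bond order 0.34). The 166 steps of its class, computed alike, have a median of 35% for how far the two forming bonds have come at the saddle point, and eight of ten lie between 33% and 38%; here it is 34% on the mean: this step lies at the lower edge of that span, within a point of its end. These steps split at their median reaction energy, -36.3 kcal/mol: the more downhill half has its saddle points at a median of 34%, the other half at 37%: in this class the bonds have come less far at the saddle points of the more downhill steps; this step is of the more downhill half. Its class beside two others computed alike, in the order of their median reaction energies; each gives that median and the median of how far the bonds have come at the saddle points: this step's own class, 166 steps: -36.3 kcal/mol, 35%; 43 steps of the kind a 4 pi electrocyclic ring closure of a pentadienyl cation: -19.5 kcal/mol, 29%; 508 steps of the kind a [1,5]-sigmatropic hydrogen shift: -3.4 kcal/mol, 49%. Eight of ten or more of the steps of this step's class keep within 3 points of its median; allow for as much on a next step of the class; less far the more downhill that next step is.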